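Read as drawn, the starting acid `C/[N:7]=[N:8]/[C:1](=O)[OH:3]` carries a methyl group on N7, a nitrogen-nitrogen double bond between N7 and N8, and on N8 the carboxyl carbon C1, which bears a carbonyl oxygen and the hydroxyl oxygen O3. The hydroxyl group therefore sits two atoms away from N8 and three from N7, and either nitrogen can in principle receive it.

That is the fork. On path 2, written `C/[N:7]=[N:8]/[C:1](=O)[OH:3]>>C[N:7]([N:8]=[C:1]=O)[OH:3]`, the N7-O3 bond forms, the O3-C1 bond breaks, and the N7-N8 double bond drops to a single bond; the product `C[N:7]([OH:3])[N:8]=[C:1]=O` is an open chain in which C1 is left with two double bonds as drawn. On path 1, written `C/[N:7]=[N:8]/[C:1](=O)[OH:3]>>C[N:7]1[N:8]([OH:3])[C:1]1=O`, the C1-O3 bond breaks, the O3-N8 bond forms, and the C1-N7 bond closes a three-membered ring in `CN1C(=O)N1O`. On both paths the reacting atoms form a ring of four atoms at the transition state.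

From the structures alone, the forecaster reasoned that the cumulated end of the open-chain product should give back a good part of what the cleaved carbon-oxygen bond takes. It thought that the methyl-bearing nitrogen would accept the migrating oxygen reasonably well. For the ring-closing route the forecaster argued that the oxygen shift to the neighbouring nitrogen would need a tighter arrangement, and that the ring closure would have to be paid for in the same step. It judged that the small ring would also spoil the conjugation of the carbonyl group, and that the new nitrogen-oxygen bond would be weak. The forecaster expected that path 2 would have the lower barrier, with a wide gap.

A word on conventions is needed here: barriers are counted from the minimum at the reactant end of the path; unless something else is named they are given in electronic energy, in the gas phase, at ωB97M-V/def2-TZVP//B3LYP-D3(BJ)/def2-SVP. On the ranking of the two routes, the blind forecast that path 2 would have the lower barrier holds: the barrier in electronic energy above the minimum at the reactant end of the path at ωB97M-V/def2-TZVP//B3LYP-D3(BJ)/def2-SVP in the gas phase on path 1, 91.7 kcal/mol, is higher than that on path 2, 72.4 kcal/mol. The blind forecast of 15.0 kcal/mol for the gap by which path 2 would lie below the other, both barriers taken in electronic energy above the minimum at the reactant end of the path at ωB97M-V/def2-TZVP//B3LYP-D3(BJ)/def2-SVP in the gas phase, came out 4.3 kcal/mol too small.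

The two saddle points can now be inspected in turn, with the note that bond orders are Wiberg bond orders in the IAO basis and charges are IAO charges, at B3LYP-D3(BJ)/def2-SVP. The optimised structure for the hydroxyl shift to the methyl-bearing nitrogen shows lengths of 1.84 Å for N7-O3 and 1.72 Å for O3-C1 at the transition state of path 2. As for the balance between these two bonds, N7-O3 and O3-C1 are about equally far along at the transition state of path 2, and the transition state of path 2 is central. The migrating oxygen appears there as O3 with a charge of -0.47 e at the transition state of path 2, next to C1 with a charge of 0.53 e.

The ring-closing saddle point has lengths of 1.41 Å for C1-N7 and 1.86 Å for O3-N8 and 1.79 Å for C1-O3 at the transition state of path 1. Of the two forming bonds, C1-N7 is further along than O3-N8 at the transition state of path 1, and the transition state of path 1 is late. The corresponding atoms are O3 with a charge of -0.54 e at the transition state of path 1 and C1 with a charge of 0.56 e.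

What lies beyond each saddle point is the next question. In the calculation, the reaction energy in electronic energy between the minima at the two ends of the path at ωB97M-V/def2-TZVP//B3LYP-D3(BJ)/def2-SVP in the gas phase on path 1, 61.4 kcal/mol, is higher than that on path 2, 37.8 kcal/mol.

At the level used for the geometries themselves, the open-chain route comes to a barrier on path 2 of 68.2 kcal/mol in electronic energy above the minimum at the reactant end of the path at B3LYP-D3(BJ)/def2-SVP in the gas phase. The ring-closing route has a barrier on path 1 of 88.3 kcal/mol in electronic energy above the minimum at the reactant end of the path at B3LYP-D3(BJ)/def2-SVP in the gas phase.

Only these two routes from the acid were examined, and the statement that can be made is bounded accordingly: path 2 is favoured over path 1, of the paths computed. In terms of the common zero, the barrier in electronic energy above the minimum at the reactant end of the path at ωB97M-V/def2-TZVP//B3LYP-D3(BJ)/def2-SVP in the gas phase of path 2 lies 19.3 kcal/mol below that of path 1.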